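Two new bonds have to be made in `O=[C:8]=[C:1](Cl)Cl.CCC(=O)C(C)(C)[C:3]#[CH:6]>>CCC(=O)C(C)(C)[C:3]1=[CH:6][C:1](Cl)(Cl)[C:8]1=O`: C1-C6 forms and C8-C3 forms. Nothing is cut outright, as drawn: C1-C8 drops to a single bond, and C3-C6 goes from a triple to a double bond. As drawn, from left to right, this step is a [2+2] cycloaddition of a ketene with an alkyne to a cyclobutenone.

What can you read off the structures? C1 carries both chlorine atoms and C8 carries the oxygen. C6 is the alkyne end with its hydrogen. C3 is joined to the carbon with the two methyl groups, and that carbon also holds the carbonyl group with its ethyl group. In the product, C1, C6, C3 and C8 make up a four-membered ring.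

So what do you want to ask? How high is the saddle point between these structures, and how far does that number differ from one level to another? The saddle point and the minima on both sides were optimised once, at B3LYP-D3(BJ)/def2-SVP, and every other level you meet today is a single point on those geometries. Here the level is B3LYP-D3(BJ)/def2-SVP in the gas phase, energies are told in electronic energy and a barrier is measured from the separated molecules, save where something else is named.

Start with the geometry's own level. The calculation gives a 9.6 kcal/mol barrier at B3LYP-D3(BJ)/def2-SVP in the gas phase, in electronic energy, above the separated molecules. For the whole reaction you have a -58.8 kcal/mol reaction energy at B3LYP-D3(BJ)/def2-SVP in the gas phase, in electronic energy, between the separate, relaxed molecules of the two sides.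

Which figures does B3LYP/6-31G(d) put on these structures? You read a 17.8 kcal/mol barrier at B3LYP/6-31G(d)//B3LYP-D3(BJ)/def2-SVP in the gas phase, in electronic energy, above the separated molecules, alongside a -53.6 kcal/mol reaction energy at B3LYP/6-31G(d)//B3LYP-D3(BJ)/def2-SVP in the gas phase, in electronic energy, between the separate, relaxed molecules of the two sides. With B3LYP-D3(BJ)/def2-SVP as the reference, B3LYP/6-31G(d)//B3LYP-D3(BJ)/def2-SVP gives a barrier, counted from the separated molecules, that is 8.2 kcal/mol higher, in electronic energy in the gas phase.

And PBE0-D3(BJ)/def2-SVP? This step now carries a 6.7 kcal/mol barrier at PBE0-D3(BJ)/def2-SVP//B3LYP-D3(BJ)/def2-SVP in the gas phase, in electronic energy, above the separated molecules, with a -67.9 kcal/mol reaction energy at PBE0-D3(BJ)/def2-SVP//B3LYP-D3(BJ)/def2-SVP in the gas phase, in electronic energy, between the separate, relaxed molecules of the two sides beside it. With B3LYP-D3(BJ)/def2-SVP as the reference, PBE0-D3(BJ)/def2-SVP//B3LYP-D3(BJ)/def2-SVP gives a barrier, counted from the separated molecules, that is 2.9 kcal/mol lower, in electronic energy in the gas phase.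

Turn to M06-2X/def2-TZVP. Here you find a 17.7 kcal/mol barrier at M06-2X/def2-TZVP//B3LYP-D3(BJ)/def2-SVP in the gas phase, in electronic energy, above the separated molecules, and next to it a -51.9 kcal/mol reaction energy at M06-2X/def2-TZVP//B3LYP-D3(BJ)/def2-SVP in the gas phase, in electronic energy, between the separate, relaxed molecules of the two sides. With B3LYP-D3(BJ)/def2-SVP as the reference, M06-2X/def2-TZVP//B3LYP-D3(BJ)/def2-SVP gives a barrier, counted from the separated molecules, that is 8.1 kcal/mol higher, in electronic energy in the gas phase.

What about ωB97M-V/def2-TZVP? The same saddle point comes out with a 17.3 kcal/mol barrier at ωB97M-V/def2-TZVP//B3LYP-D3(BJ)/def2-SVP in the gas phase, in electronic energy, above the separated molecules, and the reaction with a -56.0 kcal/mol reaction energy at ωB97M-V/def2-TZVP//B3LYP-D3(BJ)/def2-SVP in the gas phase, in electronic energy, between the separate, relaxed molecules of the two sides. With B3LYP-D3(BJ)/def2-SVP as the reference, ωB97M-V/def2-TZVP//B3LYP-D3(BJ)/def2-SVP gives a barrier, counted from the separated molecules, that is 7.7 kcal/mol higher, in electronic energy in the gas phase.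

One level remains, ωB97X-D/6-311+G(d,p). You get a 15.8 kcal/mol barrier at ωB97X-D/6-311+G(d,p)//B3LYP-D3(BJ)/def2-SVP in the gas phase, in electronic energy, above the separated molecules, together with a -59.8 kcal/mol reaction energy at ωB97X-D/6-311+G(d,p)//B3LYP-D3(BJ)/def2-SVP in the gas phase, in electronic energy, between the separate, relaxed molecules of the two sides. With B3LYP-D3(BJ)/def2-SVP as the reference, ωB97X-D/6-311+G(d,p)//B3LYP-D3(BJ)/def2-SVP gives a barrier, counted from the separated molecules, that is 6.2 kcal/mol higher, in electronic energy in the gas phase.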